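`O=c1o[c:9](-c2ccccc2)[cH:4][cH:2][cH:6]1.[CH:7]#[CH:3]`

One position varies: the group on C7. I try five groups there, in this order: hydrogen, methylthio, hydroxymethyl, methyl and chloro. The other molecule never changes. It is `O=c1cccc(-c2ccccc2)o1`.

I write out the hydrogen member in full, with its labels: `O=c1o[c:9](-c2ccccc2)[cH:4][cH:2][cH:6]1.[CH:7]#[CH:3]>>O=C1O[C@@:9]2(c3ccccc3)[CH:4]=[CH:2][C@@H:6]1[CH:7]=[CH:3]2`.

I read the unchanging molecule first. Its ring has six atoms, one of them oxygen. C6 is bonded to the carbonyl carbon. C9 is bonded to the ring oxygen and bears the phenyl group. Each way round the ring, two atoms lie between C6 and C9.

The alkyne brings C7 and C3. Two bonds form: C6-C7 and C9-C3. C7-C3 drops to a double bond. In the old ring, C2-C4 rises to a double bond. C6-C2 drops to a single bond, and so does C4-C9. The product holds a new ring of six carbons. The ester link of oxygen and carbonyl carbon stays on as a bridge across that ring.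

All of that is common ground. Now the differences. The varied group sits on C7, the alkyne carbon that bonds to C6. C3 keeps its hydrogen in every member, and C3 bonds to C9, the carbon with the phenyl group. In every product the group stands on the new double bond, at the end joined to C6.

Here are the alkynes. Hydrogen has `C#C`, methylthio has `C#CSC`, hydroxymethyl has `C#CCO`, methyl has `C#CC`, and chloro has `C#CCl`.

I sort them by the atom that the group puts on C7. Methyl and hydroxymethyl both attach through carbon. Hydroxymethyl carries a hydroxyl on that carbon, and methyl carries a hydrogen in its place. Methylthio attaches through sulfur. Chloro attaches through chlorine. Hydrogen stands alone.

Two things are open. How high is each barrier? And what else changes from member to member alongside it?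

I need energies now. The level is ωB97M-V/def2-TZVP//B3LYP-D3(BJ)/def2-SVP in the gas phase and the energies are given in electronic energy, unless something else is named; a barrier is counted from the separated molecules.

I take the barriers all at once. In rising order of the barrier in electronic energy above the separated molecules at ωB97M-V/def2-TZVP//B3LYP-D3(BJ)/def2-SVP in the gas phase: the hydroxymethyl member, 21.1 kcal/mol; the hydrogen member, 22.8 kcal/mol, and the methylthio member, 23.5 kcal/mol, and the chloro member, 23.7 kcal/mol, and the methyl member, 23.7 kcal/mol, about the same. The calculation spreads them over a range of 2.6 kcal/mol between the lowest and the highest value of the barrier in electronic energy above the separated molecules at ωB97M-V/def2-TZVP//B3LYP-D3(BJ)/def2-SVP in the gas phase in the series.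

I set the barriers aside and pick one other quantity: the reaction energy. Each member makes the same two new bonds. What does each reaction come to? In rising order of the reaction energy in electronic energy between the separate, relaxed molecules of the two sides at ωB97M-V/def2-TZVP//B3LYP-D3(BJ)/def2-SVP in the gas phase: the chloro member, -42.3 kcal/mol; the hydroxymethyl member, -38.2 kcal/mol; the hydrogen member, -36.6 kcal/mol, and the methylthio member, -36.6 kcal/mol, about the same; the methyl member, -35.4 kcal/mol.

Next I go to the transition state itself. Bond orders are Wiberg bond orders in the IAO basis, at B3LYP-D3(BJ)/def2-SVP. How far has the reaction come at that point? The transition state is early in all five members.

How evenly do the two new bonds change? In rising order of the synchronicity at the transition state: the methylthio member, 0.88; the methyl member, 0.95, and the hydrogen member, 0.96, and the chloro member, 0.97, and the hydroxymethyl member, 0.97, about the same.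

I want the bonds themselves now, member by member. I begin with hydrogen. C6-C7 has covered 37% of the way to its product bond order at the transition state of the hydrogen member, and C9-C3 has covered 34% of the way to its product bond order. At the transition state of the hydrogen member, C6-C7 and C9-C3 are about equally far along. Over the pair, the two forming bonds have made 35% of their change in bond order on average at the transition state of the hydrogen member.

Chloro is next, with chlorine on C7. C6-C7 has covered 34% of the way to its product bond order at the transition state of the chloro member, and C9-C3 has covered 32% of the way to its product bond order. C6-C7 and C9-C3 are about equally far along at the transition state of the chloro member. The pair gives one number as well: the two forming bonds have made 33% of their change in bond order on average at the transition state of the chloro member.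

Methylthio puts sulfur on C7. What do its two bonds show? C6-C7 has covered 31% of the way to its product bond order at the transition state of the methylthio member, and C9-C3 has covered 39% of the way to its product bond order. For the pair, the two forming bonds have made 35% of their change in bond order on average.

That leaves the two groups that attach through carbon. I take methyl and then hydroxymethyl. C6-C7 has covered 34% of the way to its product bond order at the transition state of the methyl member, and C9-C3 has covered 38% of the way to its product bond order. C6-C7 has covered 34% of the way to its product bond order at the transition state of the hydroxymethyl member, and C9-C3 has covered 36% of the way to its product bond order. One number for each pair closes my check: the two forming bonds have made 36% of their change in bond order on average at the transition state of the methyl member, and the two forming bonds have made 35% of their change in bond order on average at the transition state of the hydroxymethyl member.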